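`C[C@H:5]1[CH:8]=[C:6](c2cccc(F)c2)[CH2:4][C:9]1=[O:2]>>C/[CH:5]=[CH:8]/[C:6](c1cccc(F)c1)=[CH2:4].[C-:9]#[O+:2]`

`C[C@H:5]1[CH:8]=[C:6](C=O)[CH2:4][C:9]1=[O:2]>>C/[CH:5]=[CH:8]/[C:6](C=O)=[CH2:4].[C-:9]#[O+:2]`

The pair shown is made of two reactions of a single class: from left to right as drawn, a cheletropic loss of carbon monoxide from a cyclic ketone to a diene each time.

The single change between the two structures is the group on C6: a 3-fluorophenyl ring in the 3-fluorophenyl member, a formyl group in the formyl member. On the left-hand side of each reaction stands one molecule, a five-membered ring of C5, C8, C6, C4 and C9. C9 is the ketone carbon bearing O2, and C5 is a stereocentre bearing a methyl group. On the right-hand side stand two molecules: an open-chain diene running C5, C8, C6, C4, in which C5 is no stereocentre, and carbon monoxide, made of C9 and O2. In both members, C5-C9 and C4-C9 break, and the ring is gone. C5-C8 and C6-C4 rise to double bonds, and C8-C6 drops to a single bond. C9-O2 is drawn as a double bond on the left-hand side and as a triple bond on the right-hand side, with a formal negative charge on C9 and a formal positive charge on O2. The changed group stands on C6 on each side, and C6 is itself an atom whose bonds change. On the left-hand side, C6 is a ring carbon next to C4; on the right-hand side, it is an inner diene carbon between C8 and C4.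

Neither the kind of energy nor the medium changes: each number is an electronic reaction energy in the gas phase; either member's reaction energy is a difference between the separate, relaxed molecules of the two sides: right-hand side less left-hand side; which member has the lower, that is the more negative, reaction energy is said only for differences above 1.0 kcal/mol; at neither level is a structure relaxed again: reactants and products stand as optimised at B3LYP-D3(BJ)/def2-SVP.

Taken at B3LYP-D3(BJ)/def2-SVP, the reaction energy is 30.3 kcal/mol in the 3-fluorophenyl member's case and 28.5 kcal/mol in the formyl member's: a difference of 1.8 kcal/mol, and the formyl member lies lower.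

The 3-fluorophenyl member's reaction energy at B3LYP-D3(BJ)/def2-TZVP amounts to 23.5 kcal/mol, the formyl member's to 22.8 kcal/mol, 0.7 kcal/mol from each other: no lower member is named.

Run the formyl member's reaction forwards and the 3-fluorophenyl member's backwards, on paper: the energy of that exchange is the formyl member's reaction energy less the 3-fluorophenyl member's.

Between B3LYP-D3(BJ)/def2-SVP and B3LYP-D3(BJ)/def2-TZVP the shifts in reaction energy are -6.8 kcal/mol for the 3-fluorophenyl member, -5.7 kcal/mol for the formyl member; the difference between the two changes by 1.1 kcal/mol, from -1.8 kcal/mol to -0.7 kcal/mol.

Within the class (320 counted pairs from 264 reactions), this change of level shifts a reaction energy by 6.2 kcal/mol and the difference within a pair by 0.3 kcal/mol, median sizes; in eight pairs out of ten the difference changes by at most 0.7 kcal/mol; a lower member is named at B3LYP-D3(BJ)/def2-SVP in 192 pairs; at B3LYP-D3(BJ)/def2-TZVP that member stays lower in 162, gives way in 1, and the call is too close in 29; that count includes this pair.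

Given a further pair from this class, carry the difference at B3LYP-D3(BJ)/def2-SVP over unchanged; eight times out of ten the difference at B3LYP-D3(BJ)/def2-TZVP lies within 0.7 kcal/mol of that; the ranking is kept in 162 of 192 ranked pairs; for a single reaction energy the median shift is 6.2 kcal/mol, two times the difference's 0.3 kcal/mol or more; whether either level is right in itself, these counts do not say.

The rule, applied to this pair, misses by 1.1 kcal/mol, outside the 0.7 kcal/mol allowed; the ranking that can be given at B3LYP-D3(BJ)/def2-SVP, with the formyl member lower, is too close to call at B3LYP-D3(BJ)/def2-TZVP.

How often such an estimate holds was counted on some computed cases of the class; for further cases it may hold less often.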